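The question is what changes in the step `C[C:9]([CH3:10])=[CH:1][N-:3][N+:7]#[C:8]c1ccc(F)cc1>>C[C:9](=[CH2:10])/[CH:1]=[N:3]\[N:7]=[CH:8]\c1ccc(F)cc1`, and what its barrier is. The bond H10-C8 has to be made and the bond H10-C10 has to be broken. The step drawn here, read from left to right, is a [1,6] shift of hydrogen from a methyl group, cis to the dipole on the far carbon of the vinyl group, to the nitrile carbon of an N-vinyl nitrile imine, giving an azine. This shift is one of two rival steps of this nitrile imine, and this calculation does not show it to beat the other, ring closure to a 4H-pyrazole. The reactant is a neutral molecule with formal charges on two adjacent nitrogens: N3 carries the negative charge and N7 the positive one. N3 is bonded to C1, which bears one hydrogen and is double-bonded to C9. C9 bears two methyl groups; C10 is the carbon of one of them, with H10 among its three hydrogens. N7 is triple-bonded to C8, which bears a para-fluorophenyl group. The six atoms C10, C9, C1, N3, N7 and C8 form an open chain, and H10 passes from one end of it to the other. In the product, C10-C9 rises to a double bond, C1-N3 rises to a double bond and C9-C1 drops to a single bond. N7-C8 is drawn double there, C8 bears the former H10 beside the para-fluorophenyl group, and C10 is a methylene end on C9. The geometries come from B3LYP-D3(BJ)/def2-SVP; the barriers, electronic energies in the gas phase, count from the reactant at its lowest located minimum. This step's barrier reads 24.6 kcal/mol at M06-2X/def2-TZVP and 21.2 kcal/mol at ωB97M-V/def2-TZVP, a move by -3.4 kcal/mol. The median move among 99 steps of its class computed alike is -1.9 kcal/mol; eight of ten are found in the span from -3.8 kcal/mol to -1.4 kcal/mol: this step lies inside that span. For a next step computed alike, put the ωB97M-V/def2-TZVP barrier at the M06-2X/def2-TZVP barrier plus the class's median, allowance 1.9 kcal/mol: eight of ten or more of the counted steps lay inside. On this step itself the barrier at M06-2X/def2-TZVP lies 3.4 kcal/mol from the one at ωB97M-V/def2-TZVP; the median added brings it to 22.7 kcal/mol, 1.5 kcal/mol away: within the allowance. The 99 steps counted do not include this step.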